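At the saddle point of `[H]/[N:5]=[CH:4]/[CH:3]=[CH:9]/N.C[CH3:8]>>C[CH2:8][CH:9](N)/[CH:3]=[CH:4]\[NH2:5]`, a ring of six atoms, C9, C3, C4, N5, H8 and C8, carries every change of bonding. The structures show what has to happen. In the chain on the left, N5 is double-bonded to C4, C4 is singly bonded to C3, C3 is double-bonded to C9, and C9 bears an amino group. The second molecule is ethane, with H8 on its carbon C8. Two bonds form and one breaks: C8-H8 breaks, H8 ends up on N5 in the new N5-H8 bond, and C8 ends up on C9 in the new C9-C8 bond. Along the chain, N5-C4 drops to a single bond, C3-C4 rises to a double bond and C9-C3 drops to a single bond.

The saddle point and the minima on both sides were optimised at B3LYP-D3(BJ)/def2-SVP, and every other level here is a single point on those geometries. How high is the barrier at the geometry's own level, what does each single point give, and by how much does each differ from that level? For the energies, the level is B3LYP-D3(BJ)/def2-SVP in the gas phase and the energies are given in electronic energy, unless something else is named; a barrier is counted from the separated molecules. The step has a barrier of 38.3 kcal/mol in electronic energy above the separated molecules at B3LYP-D3(BJ)/def2-SVP in the gas phase.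

The first single point keeps the basis set and leaves the dispersion term out, giving a barrier of 45.7 kcal/mol in electronic energy above the separated molecules at B3LYP/def2-SVP//B3LYP-D3(BJ)/def2-SVP in the gas phase. The second changes both functional and basis set and gives a barrier of 44.5 kcal/mol in electronic energy above the separated molecules at M06-2X/def2-TZVP//B3LYP-D3(BJ)/def2-SVP in the gas phase. The third keeps that basis set, takes another functional and gives a barrier of 45.5 kcal/mol in electronic energy above the separated molecules at ωB97M-V/def2-TZVP//B3LYP-D3(BJ)/def2-SVP in the gas phase.

The shifts against the geometry's own level come in the same order. For the dispersion term, at B3LYP-D3(BJ)/def2-SVP, in electronic energy, the D3(BJ) dispersion term lowers the barrier, counted from the separated molecules, by 7.3 kcal/mol. For the second single point, going from B3LYP-D3(BJ)/def2-SVP to M06-2X/def2-TZVP//B3LYP-D3(BJ)/def2-SVP, in electronic energy in the gas phase, raises the barrier, counted from the separated molecules, by 6.1 kcal/mol. For the third single point, going from B3LYP-D3(BJ)/def2-SVP to ωB97M-V/def2-TZVP//B3LYP-D3(BJ)/def2-SVP, in electronic energy in the gas phase, raises the barrier, counted from the separated molecules, by 7.1 kcal/mol.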